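The ring to watch holds six reacting atoms at the saddle point, and the reaction as drawn names them: `O=[N+]([O-])/[CH:2]=[CH:8]/[CH:5]=[CH2:9].CCC(=O)[C:7](C)=[CH2:3]>>CCC(=O)[C@@:7]1(C)[C@@H:2]([N+](=O)[O-])[CH:8]=[CH:5][CH2:9][CH2:3]1`

As drawn, from left to right, this step is a Diels-Alder reaction.

On the left, C2 carries the nitro group and is double-bonded to C8, while C5 is double-bonded to the methylene end C9. In the partner, C7 carries a methyl group and the propanoyl group, and it is double-bonded to the methylene carbon C3. Two bonds form, C9-C3 and C2-C7. C8-C2, C9-C5 and C3-C7 each drop to a single bond, and C5-C8 rises to a double bond. The transition state is endo, with the propanoyl carbonyl group s-cis to the C3-C7 double bond.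

For a chemist planning this step, the open questions are plain. How high is the barrier? How far does that number differ from one level to another? What does the reaction energy come to at each?

Here the level is B3LYP-D3(BJ)/def2-SVP in the gas phase, energies are told in electronic energy and a barrier is measured from the separated molecules, save where something else is named. The saddle point and the minima on both sides were optimised at B3LYP-D3(BJ)/def2-SVP, and every other level here is a single point on those geometries.

The geometry's own level gives a barrier of 5.1 kcal/mol above the separated molecules, in electronic energy at B3LYP-D3(BJ)/def2-SVP in the gas phase. Keeping the basis set and changing the functional, the calculation on those same geometries shows a barrier of 3.8 kcal/mol above the separated molecules, in electronic energy at PBE0-D3(BJ)/def2-SVP//B3LYP-D3(BJ)/def2-SVP in the gas phase. A third functional on that basis set gives a barrier of 9.7 kcal/mol above the separated molecules, in electronic energy at ωB97X-D/def2-SVP//B3LYP-D3(BJ)/def2-SVP in the gas phase. That same functional with a second basis set has a barrier of 12.9 kcal/mol above the separated molecules, in electronic energy at ωB97X-D/6-311+G(d,p)//B3LYP-D3(BJ)/def2-SVP in the gas phase. A fourth functional on this second basis set gives a barrier of 11.2 kcal/mol above the separated molecules, in electronic energy at M06-2X/6-311+G(d,p)//B3LYP-D3(BJ)/def2-SVP in the gas phase. With a third basis set, that functional has a barrier of 13.8 kcal/mol above the separated molecules, in electronic energy at M06-2X/def2-TZVP//B3LYP-D3(BJ)/def2-SVP in the gas phase.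

Now the reaction energies, in the same order. The calculation starts with a reaction energy that comes to -43.1 kcal/mol between the separate, relaxed molecules of the two sides, in electronic energy at B3LYP-D3(BJ)/def2-SVP in the gas phase. The next level has a reaction energy that comes to -53.1 kcal/mol between the separate, relaxed molecules of the two sides, in electronic energy at PBE0-D3(BJ)/def2-SVP//B3LYP-D3(BJ)/def2-SVP in the gas phase. Then comes a reaction energy that comes to -51.6 kcal/mol between the separate, relaxed molecules of the two sides, in electronic energy at ωB97X-D/def2-SVP//B3LYP-D3(BJ)/def2-SVP in the gas phase. After it stands a reaction energy that comes to -46.1 kcal/mol between the separate, relaxed molecules of the two sides, in electronic energy at ωB97X-D/6-311+G(d,p)//B3LYP-D3(BJ)/def2-SVP in the gas phase. The fifth entry is a reaction energy that comes to -46.5 kcal/mol between the separate, relaxed molecules of the two sides, in electronic energy at M06-2X/6-311+G(d,p)//B3LYP-D3(BJ)/def2-SVP in the gas phase. The sixth is a reaction energy that comes to -43.1 kcal/mol between the separate, relaxed molecules of the two sides, in electronic energy at M06-2X/def2-TZVP//B3LYP-D3(BJ)/def2-SVP in the gas phase.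

What separates each barrier from the one at the geometry's own level? Taking the levels in the same order, set against B3LYP-D3(BJ)/def2-SVP, PBE0-D3(BJ)/def2-SVP//B3LYP-D3(BJ)/def2-SVP lowers the barrier, counted from the separated molecules, by 1.3 kcal/mol; both barriers are in electronic energy in the gas phase. Next, set against B3LYP-D3(BJ)/def2-SVP, ωB97X-D/def2-SVP//B3LYP-D3(BJ)/def2-SVP raises the barrier, counted from the separated molecules, by 4.6 kcal/mol; both barriers are in electronic energy in the gas phase. For the third of these levels, set against B3LYP-D3(BJ)/def2-SVP, ωB97X-D/6-311+G(d,p)//B3LYP-D3(BJ)/def2-SVP raises the barrier, counted from the separated molecules, by 7.8 kcal/mol; both barriers are in electronic energy in the gas phase. For the fourth, set against B3LYP-D3(BJ)/def2-SVP, M06-2X/6-311+G(d,p)//B3LYP-D3(BJ)/def2-SVP raises the barrier, counted from the separated molecules, by 6.1 kcal/mol; both barriers are in electronic energy in the gas phase. Lastly, set against B3LYP-D3(BJ)/def2-SVP, M06-2X/def2-TZVP//B3LYP-D3(BJ)/def2-SVP raises the barrier, counted from the separated molecules, by 8.7 kcal/mol; both barriers are in electronic energy in the gas phase.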